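`C[C:10]1=[CH:8][C@H:5]2[C:9](=O)[O:1][C@@H:2]1[C:3](C)=[C:6]2C=O`

C2 bears a hydrogen and the ring oxygen O1, and its neighbours C10 and C3 each carry a methyl group. C5 bears a hydrogen and the carbonyl carbon C9, and its neighbours are C8, which carries a hydrogen, and C6, which carries the formyl group. C10 and C8 share a ring double bond, as do C3 and C6. The six carbons C2, C10, C8, C5, C6 and C3 form a ring, and the lactone unit of C9 and O1 bridges it from C5 to C2. The reaction as drawn is `C[C:10]1=[CH:8][C@H:5]2[C:9](=O)[O:1][C@@H:2]1[C:3](C)=[C:6]2C=O>>C[c:10]1[cH:8][cH:5][c:6](C=O)[c:3](C)[cH:2]1.O=[C:9]=[O:1]`. The step drawn here, read from left to right, is a retro-Diels-Alder loss of carbon dioxide from the bicyclic adduct of a 2-pyrone and an alkyne. Two bonds break, C5-C9 and C2-O1. The two bridge atoms leave as `O=C=O`, and the carbocycle remains as `Cc1ccc(C=O)c(C)c1`.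

From these structures the forecaster reasoned that the two bonds would differ. Stretching C2-O1 should leave a positive charge at C2 that could spread over the ring, and the oxygen end should become a well stabilized carboxylate. Cleaving C5-C9 would put charge at C5 next to C6, which should be less attractive. The forecaster expected C2-O1 to run ahead of C5-C9. C5-C9 would unzip only afterward, in a second stage of the path. Because the step should be strongly downhill, the transition state should be early and should resemble the reactant. The weakened, polar carbon-oxygen bond and the incipient stabilization of the ring should also keep the barrier in check.

The path can now be followed from the reactant end. Unless something else is named, an energy here is an electronic energy at B3LYP-D3(BJ)/def2-SVP in the gas phase, and a barrier is counted from the minimum at the reactant end of the path. By bond order is meant the Wiberg bond order in the IAO basis, by charge the IAO charge. The atoms to look at are the bridgeheads C5 and C2, and at 4% of the stretch of the path in which the bonds change the electronic energy at B3LYP-D3(BJ)/def2-SVP in the gas phase is 5.8 kcal/mol above the minimum at the reactant end of the path, with C5-C9 at 1.56 Å (bond order 0.88), C2-O1 at 1.60 Å (0.81). Where does the transition state lie? The transition state lies at 37% of the stretch of the path in which the bonds change. The eye goes back to C5 and C2 there, and at 37% of the stretch of the path in which the bonds change the electronic energy at B3LYP-D3(BJ)/def2-SVP in the gas phase is 17.2 kcal/mol above the minimum at the reactant end of the path, with C5-C9 at 1.75 Å (bond order 0.65), C2-O1 at 1.94 Å (0.44). The point at 37% of that stretch is not the path's end: its energy stands 66.9 kcal/mol above the minimum at the product end of the path. The step has a reaction energy in electronic energy between the minima at the two ends of the path at B3LYP-D3(BJ)/def2-SVP in the gas phase that comes to -49.7 kcal/mol.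

Do C2-O1 and C5-C9 change together or one after the other? C2-O1 is half changed at 36% of the stretch of the path in which the bonds change, and C5-C9 is half changed at 51% of that stretch. On the sequence, the blind forecast that C2-O1 would change before C5-C9 along the path holds: along the path C5-C9 lags behind C2-O1. The forecast that the path would run in two stages does not hold: along the path the bonds change in one stage. Concerning the place of the saddle point on the way, the blind forecast that the transition state would be early does not hold: the two breaking bonds have made 41% of their change in bond order at the transition state, on average: by that measure (under 40% early, over 60% late) it is central; where it lies on the way, in per cent of the stretch, is another measure.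

How high is the climb? The calculation gives a 22.0 kcal/mol barrier in electronic energy above the minimum at the reactant end of the path at ωB97M-V/def2-TZVP//B3LYP-D3(BJ)/def2-SVP in the gas phase. The path itself has a 17.2 kcal/mol barrier in electronic energy above the minimum at the reactant end of the path at B3LYP-D3(BJ)/def2-SVP in the gas phase. The blind forecast of 27.0 kcal/mol for the barrier in electronic energy above the minimum at the reactant end of the path at B3LYP-D3(BJ)/def2-SVP in the gas phase was 9.8 kcal/mol too high.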